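Here is the step behind your question about the fluorophenyl ring: `[Pd+:5]([c:3]1ccc(cn1)CN1CCN/C1=C(/CSC(C)(C)C)[N+](=O)[O-])(<-[OH:6][B-:2]1(OCCO1)[c:1]1ccc(F)cc1)<-[P:4](C(C)(C)C)(C(C)(C)C)C>>[Pd:5](<-[OH:6][B:2]1OCCO1)([c:3]1ncc(CN2/C(=C(\CSC(C)(C)C)[N+]([O-])=O)NCC2)cc1)(<-[P:4](C(C)(C)C)(C(C)(C)C)C)[c:1]1ccc(cc1)F`

Behind the energies and geometries stands a neural network potential named OrbMol v2.

Start at the far end of the left-hand form, at the tert-butyl group on sulfur. A methylene leads from that sulfur to an alkene carbon carrying the nitro group, and the double bond runs to a carbon of a five-membered ring holding two nitrogens. One of those nitrogens carries a methylene that leads to a pyridine ring, and that ring reaches the metal through C3, the carbon beside the ring nitrogen. Pd5 holds two further atoms. The phosphine is di-tert-butylmethylphosphine, bound through P4. The other is O6, a hydroxy oxygen that also sits on B2, and B2 carries a five-membered ring with two oxygens, plus the fluorophenyl ring through C1.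

In kind, the step is a transmetalation from a bound boronate. C1 leaves B2 for Pd5.

The drawing leaves the shape and the energy open. Where is C1 before the step begins? C1 already touches Pd5 at the start, though the drawing shows no bond between the two. In the form it leaves the angle Pd5-C1-B2 is 85°, at the saddle point 75°.

How far has the transfer gone at the top? At the saddle point Pd5-C1 measures 2.16 Å; it is 2.33 Å in the form it leaves and 2.06 Å in the form it reaches. In the form it leaves C1-B2 is 1.64 Å, at the transition state 2.04 Å. In the form it leaves Pd5-O6 is 2.15 Å, at the transition state 2.19 Å. Pd5-P4 comes to 2.32 Å at the saddle point, against 2.27 Å in the form it leaves and 2.37 Å in the form it reaches.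

How do the atoms around the metal sit there? At the transition state the four atoms on Pd5 pair off, C1 across from P4 and O6 across from C3. The angle P4-Pd5-C1 runs from 176° at the saddle to 172° in the form it reaches.

The potential was fitted to ωB97M-V/def2-TZVPD.

What does the step cost? Values are gas-phase electronic energy, measured from the starting form. The path crosses a saddle point 11.5 kcal/mol above the start. The barrier comes from a single starting conformer. The end lies 1.2 kcal/mol above the start. That leaves 10.3 kcal/mol for the reverse step. Only this step of the coupling was computed, starting from the bound boronate.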